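The case begins with its structures: `CS[C:9](=[S:2])[O:5][CH2:3]/[CH:1]=[CH:8]/Br>>CS[C:9]([S:2][C@@H:8](Br)[CH:1]=[CH2:3])=[O:5]`. On the left, C9 bears three groups: the methylthio group, a double bond to S2 and a single bond to O5. O5 is joined to the methylene carbon C3, C3 is joined to C1, and C1 is double-bonded to C8, the carbon that bears the bromine. On the right, bromine still sits on C8, but C8 now also carries S2, and the carbon-carbon double bond stands between C1 and the methylene end C3. C9 keeps its methylthio group and now holds O5 as a carbonyl oxygen.

The step drawn here, read from left to right, is a [3,3] rearrangement of an O-allylic thiono compound to the S-allylic thiolo compound, drawn as one step.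

Read from the drawing, S2-C8 forms and O5-C3 breaks. In the same step C9-O5 rises to a double bond, S2-C9 drops to a single bond, C3-C1 rises to a double bond, and C1-C8 drops to a single bond. At the saddle point the reacting atoms form a ring of six atoms, a boat.

How high does that saddle point stand? What becomes of the number when the kind of energy changes, or when the count starts elsewhere? And where does the path end?

For this discussion, what follows is electronic energy at ωB97M-V/def2-TZVP on geometries from B3LYP-D3(BJ)/def2-SVP in the gas phase, with each barrier counted from the reactant at its lowest located minimum, wherever nothing else is named. Reaching the saddle point takes a 33.3 kcal/mol barrier in electronic energy above the reactant at its lowest located minimum at ωB97M-V/def2-TZVP//B3LYP-D3(BJ)/def2-SVP in the gas phase. The next kind of energy gives a 31.4 kcal/mol barrier in electronic energy with zero-point energy above the reactant at its lowest located minimum at ωB97M-V/def2-TZVP//B3LYP-D3(BJ)/def2-SVP in the gas phase. Then comes a 31.3 kcal/mol barrier in enthalpy above the reactant at its lowest located minimum at ωB97M-V/def2-TZVP//B3LYP-D3(BJ)/def2-SVP in the gas phase.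

The cost of reaching the saddle point, with the thermal terms and the entropy term at a given temperature included, is the quantity of activation that enters a rate expression. For this step the calculation has a 31.7 kcal/mol barrier in free energy (harmonic, 1 atm) above the reactant at its lowest located minimum at ωB97M-V/def2-TZVP//B3LYP-D3(BJ)/def2-SVP in the gas phase. As a shift, going from electronic energy to free energy (harmonic, 1 atm) at B3LYP-D3(BJ)/def2-SVP in the gas phase lowers the barrier, counted from the reactant at its lowest located minimum, by 1.6 kcal/mol. With the standard state changed, the figure is a 31.7 kcal/mol barrier in free energy (harmonic, 1 M) above the reactant at its lowest located minimum at ωB97M-V/def2-TZVP//B3LYP-D3(BJ)/def2-SVP in the gas phase. The treatment of low modes brings a 31.7 kcal/mol barrier in free energy (low modes after Grimme, 1 atm) above the reactant at its lowest located minimum at ωB97M-V/def2-TZVP//B3LYP-D3(BJ)/def2-SVP in the gas phase, and at the other standard state there stands a 31.7 kcal/mol barrier in free energy (low modes after Grimme, 1 M) above the reactant at its lowest located minimum at ωB97M-V/def2-TZVP//B3LYP-D3(BJ)/def2-SVP in the gas phase.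

From where is the barrier counted? Every figure so far starts from the reactant at its lowest located minimum. One molecule rearranges here, and the drawing holds no second partner. The path also offers a starting point of its own, with a 33.3 kcal/mol barrier in electronic energy above the minimum at the reactant end of the path at ωB97M-V/def2-TZVP//B3LYP-D3(BJ)/def2-SVP in the gas phase.

Where does the step lead? The step has a reaction energy that comes to -8.0 kcal/mol in electronic energy between the minima at the two ends of the path at B3LYP-D3(BJ)/def2-SVP in the gas phase. It also has a reaction energy that comes to -9.8 kcal/mol in electronic energy between the minima at the two ends of the path at ωB97M-V/def2-TZVP//B3LYP-D3(BJ)/def2-SVP in the gas phase.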